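Let us put the step on the board: `Fc1c(F)c(F)c([C:8]2=[CH:4][CH:5]=[CH:9][CH2:7][S:3]2)c(F)c1F>>Fc1c(F)c(F)c([C:8](/[CH:4]=[CH:5]\[CH:9]=[CH2:7])=[S:3])c(F)c1F`. On the left, S3 sits in a six-membered ring between C7, a methylene carbon, and C8, and C8 carries a benzene ring with five fluorines on it. C8 is doubly bonded to C4, C5 is doubly bonded to C9, and C9 is joined to C7. On the right, that same fluorinated ring stands on C8, which now bears the sulfur as a thiocarbonyl group, and C7 is a methylene end.

As drawn, from left to right, this step is a six-electron ring opening of a 2H-thiopyran, in which the bond from sulfur to the saturated ring carbon breaks, to an open-chain thiocarbonyl compound with a cis middle double bond.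

In the drawing, S3-C7 breaks. S3-C8 rises to a double bond, C7-C9 rises to a double bond and C5-C4 rises to a double bond. C9-C5 drops to a single bond, and C4-C8 drops to a single bond.

We have the saddle point and the minima on both sides optimised at B3LYP-D3(BJ)/def2-SVP, and every other level here is a single point on those geometries. How high does the saddle point stand above the ring? How far apart do the levels place that barrier, and what does the reaction energy come to at each?

Energies are given in electronic energy at B3LYP-D3(BJ)/def2-SVP in the gas phase, unless something else is named, and a barrier is counted from the reactant at its lowest located minimum. For the ring opening, the calculation finds a 26.9 kcal/mol barrier above the reactant at its lowest located minimum, in electronic energy at B3LYP-D3(BJ)/def2-SVP in the gas phase. For the two ends of the step, we have a reaction energy of 15.8 kcal/mol between the reactant and the product, each at its lowest located minimum, in electronic energy at B3LYP-D3(BJ)/def2-SVP in the gas phase.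

Now we take the other levels one at a time, beginning with the one built on the same parent functional. Here the ring opening has a 26.8 kcal/mol barrier above the reactant at its lowest located minimum, in electronic energy at B3LYP/6-31G(d)//B3LYP-D3(BJ)/def2-SVP in the gas phase. Its two ends come with a reaction energy of 14.8 kcal/mol between the reactant and the product, each at its lowest located minimum, in electronic energy at B3LYP/6-31G(d)//B3LYP-D3(BJ)/def2-SVP in the gas phase. From B3LYP-D3(BJ)/def2-SVP to B3LYP/6-31G(d)//B3LYP-D3(BJ)/def2-SVP the barrier, counted from the reactant at its lowest located minimum, moves by 0.1 kcal/mol, which counts as about the same; both barriers are in electronic energy in the gas phase.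

We keep that basis set and change the functional. The ring opening now has a 32.9 kcal/mol barrier above the reactant at its lowest located minimum, in electronic energy at M06-2X/6-31G(d)//B3LYP-D3(BJ)/def2-SVP in the gas phase. Its two ends come with a reaction energy of 20.2 kcal/mol between the reactant and the product, each at its lowest located minimum, in electronic energy at M06-2X/6-31G(d)//B3LYP-D3(BJ)/def2-SVP in the gas phase. From B3LYP-D3(BJ)/def2-SVP to M06-2X/6-31G(d)//B3LYP-D3(BJ)/def2-SVP the barrier, counted from the reactant at its lowest located minimum, rises by 6.0 kcal/mol; both barriers are in electronic energy in the gas phase.

Next we return to the basis set of the geometry's own level, with another functional on it. The saddle point now stands at a 31.4 kcal/mol barrier above the reactant at its lowest located minimum, in electronic energy at PBE0-D3(BJ)/def2-SVP//B3LYP-D3(BJ)/def2-SVP in the gas phase. The two ends show a reaction energy of 21.2 kcal/mol between the reactant and the product, each at its lowest located minimum, in electronic energy at PBE0-D3(BJ)/def2-SVP//B3LYP-D3(BJ)/def2-SVP in the gas phase. From B3LYP-D3(BJ)/def2-SVP to PBE0-D3(BJ)/def2-SVP//B3LYP-D3(BJ)/def2-SVP the barrier, counted from the reactant at its lowest located minimum, rises by 4.5 kcal/mol; both barriers are in electronic energy in the gas phase.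

One level remains, with a functional and a basis set that we have yet to meet. The board gets a 32.0 kcal/mol barrier above the reactant at its lowest located minimum, in electronic energy at ωB97X-D/6-311+G(d,p)//B3LYP-D3(BJ)/def2-SVP in the gas phase. Beside it we write a reaction energy of 18.5 kcal/mol between the reactant and the product, each at its lowest located minimum, in electronic energy at ωB97X-D/6-311+G(d,p)//B3LYP-D3(BJ)/def2-SVP in the gas phase. From B3LYP-D3(BJ)/def2-SVP to ωB97X-D/6-311+G(d,p)//B3LYP-D3(BJ)/def2-SVP the barrier, counted from the reactant at its lowest located minimum, rises by 5.1 kcal/mol; both barriers are in electronic energy in the gas phase.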